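`COC[NH+:5](COC)[BH3-:1].C[CH:3]=[O:6]`

As drawn, the nitrogen N5 of `COC[NH+:5](COC)[BH3-:1]` carries four groups: two methoxymethyl groups, the hydrogen H5 and the boron B1. Each methoxymethyl group is joined to N5 through its methylene carbon, with the ether oxygen one atom further out, so neither ether oxygen is bonded to a reacting atom. B1 carries three hydrogens, and one of them, H1, is a reacting atom. The drawing places a formal positive charge on N5 and a formal negative charge on B1. The second molecule is acetaldehyde, `C[CH:3]=[O:6]`. Its carbonyl carbon C3 bears a methyl group and one hydrogen and is doubly bonded to the oxygen O6, which carries no substituent.

The whole change is written as `COC[NH+:5](COC)[BH3-:1].C[CH:3]=[O:6]>>COC[N:5](COC)[BH2:1].C[CH2:3][OH:6]`. Two hydrogens move, one from each of the neighbouring atoms N5 and B1, and they go to the two ends of the carbonyl group. At nitrogen, H5-N5 breaks and H5-O6 forms. At boron, B1-H1 breaks and H1-C3 forms. In the same step, C3-O6 drops to a single bond.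

One product is `[BH2:1][N:5](COC)COC`, an aminoborane with no formal charges. Both methoxymethyl groups remain on N5, and B1 remains attached to N5 with its two unnamed hydrogens. The other product is ethanol, `C[CH2:3][OH:6]`. Its methyl group and the original aldehyde hydrogen remain on C3, and O6 is now the oxygen of a hydroxyl group.

For this reaction's class there is a card, counted over 43 reactions that we computed ourselves; as drawn, each is a transfer of two hydrogens from an amine borane to a carbonyl group, and each has a path that joins its two ends; all of them pair ammonia borane or an amine borane with an aliphatic aldehyde; the card was counted without this reaction, of which the same holds. At ωB97M-V/def2-TZVP//B3LYP-D3(BJ)/def2-SVP in the gas phase, all energies are electronic; a barrier counts from the separated molecules. On the card the middle eight tenths of the barriers run from 0.8 kcal/mol to 5.4 kcal/mol, around a median of 2.9 kcal/mol: that median is the estimate for this reaction. With each member left out in turn, the median of the others misses its barrier by 1.8 kcal/mol on the mean and comes within two kcal/mol for 65% of them. This reaction's calculated barrier is 6.3 kcal/mol. This barrier lies over the upper end of the span in which eight of ten of the card's barriers lie. The estimate is 3.4 kcal/mol too low; this miss is larger than the card's mean error, 1.8 kcal/mol. At the saddle point, H5-O6: between 1.33 Å and 1.41 Å in eight of ten of the card's reactions, 1.38 Å in their median, which is the estimate, 1.38 Å in the calculation, 0.00 Å apart; H1-C3: between 1.36 Å and 1.42 Å in eight of ten of the card's reactions, 1.39 Å in their median, which is the estimate, 1.34 Å in the calculation, 0.05 Å apart; H5-N5: between 1.13 Å and 1.16 Å in eight of ten of the card's reactions, 1.14 Å in their median, which is the estimate, 1.14 Å in the calculation, 0.00 Å apart; B1-H1: between 1.35 Å and 1.38 Å in eight of ten of the card's reactions, 1.37 Å in their median, which is the estimate, 1.39 Å in the calculation, 0.02 Å apart. The estimate has the two forming bonds equally long to within 0.03 Å; in the calculation H5-O6 is the longer. By how far its bonds have changed, this is an early transition state.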